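`N#C[C:2]#[N+:4][O-:8].C[C:9](C)=[CH:3]C=O`

Question: what does exchanging the formyl group on C3 for chlorine do to the barrier and the transition state of the addition of the nitrile oxide `N#CC#[N+][O-]` to an alkene?

In `N#C[C:2]#[N+:4][O-:8]` the cyano group sits on C2, the carbon of the nitrile oxide, and O8 is its oxygen end. The alkene in the formyl member is `C[C:9](C)=[CH:3]C=O`, and the one in the chloro member is `C[C:9](C)=[CH:3]Cl`. In each of them C9 carries two methyl groups, while C3 carries one hydrogen and the varied group. Two bonds form, C2-C9 and O8-C3, while C9-C3 drops to a single bond and C2-N4 drops to a double bond. The products, `C[C:9]1(C)[C:2](C#N)=[N:4][O:8][C@H:3]1C=O` and `C[C:9]1(C)[C:2](C#N)=[N:4][O:8][C@@H:3]1Cl`, each hold a five-membered ring. The varied group stands directly on C3, an atom that receives a new bond.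

The forecaster reasoned that the cyano group would drain electron density from the nitrile oxide, so that the best partner should be the one able to push electrons into it. It reasoned that the lone pairs of chlorine would feed the double bond, which should give a good match at C9. The forecaster thought that the formyl group would pull electron density from the double bond and leave a weaker donor. The forecaster expected the chloro member to have the lower barrier and guessed a size for the gap.

Energies are given in electronic energy at ωB97M-V/def2-TZVP//B3LYP-D3(BJ)/def2-SVP in the gas phase, unless something else is named, and a barrier is counted from the separated molecules. The blind forecast that the chloro member would have the lower barrier does not hold: the barrier in electronic energy above the separated molecules at ωB97M-V/def2-TZVP//B3LYP-D3(BJ)/def2-SVP in the gas phase for the chloro member, 15.8 kcal/mol, is higher than that for the formyl member, 14.2 kcal/mol. As for the size of the gap, the blind forecast of 2.0 kcal/mol for the gap by which the chloro member would lie below the other, both barriers taken in electronic energy above the separated molecules at ωB97M-V/def2-TZVP//B3LYP-D3(BJ)/def2-SVP in the gas phase, came out 3.6 kcal/mol too large. From the formyl group to chlorine on C3, the barrier in electronic energy above the separated molecules at ωB97M-V/def2-TZVP//B3LYP-D3(BJ)/def2-SVP in the gas phase of the chloro member lies 1.6 kcal/mol above that of the formyl member.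

Next come the transition states of the two members. The bond to ask about is O8-C3, which forms at the atom carrying the varied group, and then C2-C9, which forms at its neighbour C9. Bond orders are Wiberg bond orders in the IAO basis, at B3LYP-D3(BJ)/def2-SVP. In the calculation, the two members are about the same in the mean share of their change in bond order that the two forming bonds have made, the share of its change in bond order that C2-C9 has made, the share of its change in bond order that O8-C3 has made and the synchronicity, all at the transition state. On the position along the path, the transition state is early in both members.

At the end of the step stand the two ring products: the reaction energy in electronic energy between the separate, relaxed molecules of the two sides at ωB97M-V/def2-TZVP//B3LYP-D3(BJ)/def2-SVP in the gas phase for the formyl member, -47.7 kcal/mol, is higher than that for the chloro member, -52.0 kcal/mol. Finally, the calculation finds that the barrier in electronic energy above the separated molecules at B3LYP-D3(BJ)/def2-SVP in the gas phase for the formyl member, 10.9 kcal/mol, is lower than that for the chloro member, 12.0 kcal/mol.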